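`FC(F)(F)c1cccc([CH2:2][C:6](=[O:5])[N-:7][Cl:4])c1`

Let us stay with the left-hand structure for a moment and read what sits where. N7 bears the formal negative charge and also carries the chlorine Cl4. N7 is joined to the carbonyl carbon C6, which holds O5 and the methylene carbon C2. C2 in turn is attached to an aromatic ring, and a trifluoromethyl group stands meta to it on that ring. So the chain we care about runs C2, C6, N7, Cl4, with O5 on C6.

The whole step, written out, is `FC(F)(F)c1cccc([CH2:2][C:6](=[O:5])[N-:7][Cl:4])c1>>FC(F)(F)c1cccc([CH2:2][N:7]=[C:6]=[O:5])c1.[Cl-:4]`. The step drawn here, read from left to right, is a Hofmann rearrangement of an N-haloamide anion to an isocyanate and a halide ion.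

Now we compare the two sides atom by atom. On the right C2 is bonded to N7, so C2-N7 forms. C2 is no longer attached to C6, so C2-C6 breaks. The chlorine appears as a free chloride ion, so N7-Cl4 breaks as well. On the right N7 and C6 are doubly bonded, so C6-N7 rises to a double bond. The aromatic ring and its trifluoromethyl group are drawn alike on both sides. Two matters are open for us at the board: the place of the transition state on the path, and the order in which the bonds change.

We fix our terms before we walk along the path. By bond order is meant the Wiberg bond order in the IAO basis. What follows is electronic energy at B3LYP-D3(BJ)/ma-def2-SVP (with p functions on hydrogen) in a conductor-like polarizable continuum model of water wherever nothing else is named, with each barrier counted from the minimum at the reactant end of the path; the geometries were optimised in that medium too.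

Where does the transition state lie? The transition state comes at 36% of the stretch of the path in which the bonds change. How high does it stand? The calculation finds a barrier of 14.5 kcal/mol in electronic energy above the minimum at the reactant end of the path at B3LYP-D3(BJ)/ma-def2-SVP (with p functions on hydrogen) in a conductor-like polarizable continuum model of water. Beside it stands a barrier of 22.0 kcal/mol in electronic energy above the minimum at the reactant end of the path at ωB97M-V/def2-TZVP//B3LYP-D3(BJ)/ma-def2-SVP (with p functions on hydrogen) in a conductor-like polarizable continuum model of water.

Do the bonds change together or one after the other? Along the path C2-N7 lags behind N7-Cl4. Bond by bond, N7-Cl4 is half changed at 29% of the stretch of the path in which the bonds change, C2-C6 is half changed at 41% of that stretch, and C2-N7 is half changed at 56% of that stretch. The path runs in one stage.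

Now we watch C2, with its two partners C6 and N7, and Cl4 on N7. 48% into the stretch of the path in which the bonds change, the electronic energy at B3LYP-D3(BJ)/ma-def2-SVP (with p functions on hydrogen) in a conductor-like polarizable continuum model of water stands at 11.3 kcal/mol above the minimum at the reactant end of the path; C2-N7 is 2.02 Å long (bond order 0.40), C2-C6 is 1.89 Å long (0.35), N7-Cl4 is 2.58 Å long (0.12). We keep our eyes on C2-N7 and C2-C6 and walk on. 98% into that stretch the energy stands at -25.3 kcal/mol; C2-N7 is 1.52 Å long (bond order 0.88), C2-C6 is 2.16 Å long (0.05), N7-Cl4 is 3.12 Å long (0.01). At 98% of that stretch the path is not yet at its end: the energy there lies 17.2 kcal/mol above the minimum at the product end of the path. For the whole step we have a -42.5 kcal/mol reaction energy in electronic energy between the minima at the two ends of the path at B3LYP-D3(BJ)/ma-def2-SVP (with p functions on hydrogen) in a conductor-like polarizable continuum model of water. This step's reaction energy is better taken from ωB97M-V/def2-TZVP, which on the same geometries gives -35.5 kcal/mol.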